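`CC[O:4][C@@:8]1(COC(C)(C)C)[N:9]=[N:3]1`

Study note, one step. The carbon to watch is C8: it carries an ethyl group through the oxygen O4 and a methylene carbon whose own oxygen bears a tert-butyl group, which leaves that second oxygen separated from C8 by the methylene carbon. C8 is also bonded to two nitrogens, N9 and N3, and these two carry no hydrogen and no other group. The drawn reaction is `CC[O:4][C@@:8]1(COC(C)(C)C)[N:9]=[N:3]1>>CC[O:4][C:8]COC(C)(C)C.[N:9]#[N:3]`. The step drawn here, read from left to right, is a loss of dinitrogen from a diazirine to a carbene. The reactant `CC[O:4][C:8]1(COC(C)(C)C)[N:9]=[N:3]1` has a three-membered ring made of C8, N9 and N3, with a double bond between the two nitrogens. Two bonds break, C8-N9 and C8-N3, and these are the two ring bonds at C8. The nitrogen pair comes away as `[N:9]#[N:3]`, where N9-N3 is drawn as a triple bond. The other product is `CC[O:4][C:8]COC(C)(C)C`, in which C8 now bears two neighbours, O4 and the methylene carbon, and no hydrogen. Both barriers are electronic energies in the gas phase, counted from the reactant at its lowest located minimum, on geometries from B3LYP-D3(BJ)/def2-SVP. The barrier of this step: 25.6 kcal/mol at B3LYP-D3(BJ)/def2-SVP; 21.4 kcal/mol at B3LYP-D3(BJ)/def2-TZVP; the move, -4.2 kcal/mol. Of its class 57 steps are computed alike: for them that move has a median of -4.3 kcal/mol, and eight of ten lie between -5.3 kcal/mol and -3.3 kcal/mol: this step lies inside that span. In eight of ten or more of these steps the class's median, added to the barrier at B3LYP-D3(BJ)/def2-SVP, gave the barrier at B3LYP-D3(BJ)/def2-TZVP to within 1.0 kcal/mol: on a next step of the class computed alike allow for that much. If nothing is added, this step's barrier at B3LYP-D3(BJ)/def2-SVP is 4.2 kcal/mol off the one at B3LYP-D3(BJ)/def2-TZVP; the sum with the median, 21.3 kcal/mol, is 0.1 kcal/mol off, within the allowance. None of the 57 steps counted is this step.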